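Start with `C[C@@H](NC(=O)c1c(O)c(=O)[n:1](C)[c:2](-[c:5]2[c:4]([O:3]C)ccc[cH:7]2)[n:6]1)c1ccc(F)cc1`, compound P, and put your finger on the fluorinated benzene ring at its far end. Walk through the carbon that carries a methyl group, go on through the amide, and you arrive at a pyrimidinone ring bearing a hydroxyl group and a ring carbonyl. Its carbon C2 is bonded to C5 of a benzene ring, and that bond is your axis. Now take `[O-][N+:16]([c:10]1ccc[cH:13][c:15]1-[c:11]1[n:9]([CH3:14])c(-c2ccc(Cl)cc2Cl)n[n:12]1)=[O:17]`, compound Q. Begin at the dichlorinated benzene ring and step onto a triazole ring, whose carbon C11 is bonded to C15 of a second benzene ring, one that carries a nitro group. What do the two drawings have in common? Each shows a turn around the bond linking two aromatic rings, through the plane. In both, a benzene ring meets a nitrogen-bearing ring at the axis, each benzene ring holds one substituent beside it, and each partner ring holds one methyl group there. The partner is a pyrimidinone in one drawing and a triazole in the other. The neural network potential OrbMol v2 supplied the structures and energies.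

Which neighbours guard the first axis? Around C5-C2 of compound P, C7 bears a hydrogen, C4 bears a methoxy group, N6 is bare and N1 bears a methyl group. And which atoms meet as the rings come into one plane? In the flat form of compound P C4 lines up with N6, and C7 with N1. What does the turn cost you? The scale is gas-phase electronic energy, from the starting form. The climb reaches a saddle point 14.6 kcal/mol above the start for compound P. Each barrier comes from one starting conformer only. How far has the axis turned at the crest? At the top of the barrier the twist about C5-C2 of compound P comes to 8°; it is about 60° in the starting form and about 65° in the final form. Which contact do you look for on the way through? Where C4 of compound P passes N6, the nearest approach is O3···N6 at 2.52 Å. And how do the two ends compare? The end minus the start of compound P comes to 0.1 kcal/mol, and the two count as level. The potential approximates ωB97M-V with def2-TZVPD. Keep that in mind as you read every figure here.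

Now go to the second axis and ask the same questions. Next to the axis of compound Q, C10 bears a nitro group, C13 bears a hydrogen, N9 bears a methyl group and N12 is bare. In the flat form of compound Q N9 lines up with C13, and N12 with C10. And the cost? You pay a barrier of 7.9 kcal/mol for compound Q. How far do the rings travel? The angle between the two ring planes of compound Q goes from about 90° in the starting form to 4° at the top of the barrier and to about 80° in the final form. The torsion N9-C11-C15-C10 of compound Q is 176° at the top of the barrier. Which contacts appear at the crest? Where N9 of compound Q passes C13, H14···H13 closes to 2.09 Å at the top of the barrier. At the top of the barrier, where N12 of compound Q meets C10, N12···N16 is down to 2.65 Å. Does anything else move? C10-N16 of compound Q turns as well on the way. Does the axis bond itself respond? C11-C15 of compound Q reads 1.47 Å at the top of the barrier, against 1.48 Å in the starting form and 1.48 Å in the final form. And the two ends? End minus start of compound Q is 0.4 kcal/mol, too little to call one the lower. Each molecule has one located saddle point here, and more may exist.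

Which molecule charges the steeper toll? Compound P has the higher barrier, 6.7 kcal/mol above that of compound Q. Before you credit that gap to one group, lay the drawings side by side once again and read them from end to end: a pyrimidinone with a methoxy-bearing benzene ring in one, a triazole with a nitro-bearing benzene ring in the other, and different rings at the far ends. These molecules differ in more than the groups next to the axis.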